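`CO[C:9](=[O:1])[N-:4][N+:5]#[C:7]c1ccccc1Cl`

A methoxy group and a carbonyl oxygen sit on C9, and a phenyl ring with a chlorine on the ring carbon next to the point of attachment sits on C7: `CO[C:9](=[O:1])[N-:4][N+:5]#[C:7]c1ccccc1Cl>>CO[c:9]1[o:1][c:7](-c2ccccc2Cl)[n:5][n:4]1`.

The step drawn here, read from left to right, is a ring closure of an N-acyl nitrile imine to a 1,3,4-oxadiazole.

The ring closes through the carbonyl oxygen of the alkoxycarbonyl group on nitrogen, not through that group's alkoxy oxygen.

What is the reactant? It is an open chain. C9 carries O1 through a double bond and is joined to N4 through a single bond. N4 bears a formal negative charge and is bonded to N5, which bears a formal positive charge. N5 is triple-bonded to C7.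

What is the product? It is an uncharged five-membered ring made up of O1, C7, N5, N4 and C9.

Which bonds change? C7-O1 forms and closes the ring; it is the one new bond. Writing the ring with localised double bonds, C9-O1 drops to a single bond and N4-C9 rises to a double bond. C7-N5, triple in the reactant, is double in the product.

Every structure stays as optimised in the gas phase; a solvent model changes the energy alone; as its zero a barrier has the reactant at its lowest located minimum; every barrier here is an electronic energy at B3LYP-D3(BJ)/def2-SVP.

This step has a barrier of 9.9 kcal/mol in the gas phase and one of 11.4 kcal/mol in a conductor-like polarizable continuum model of toluene; that makes a shift of +1.5 kcal/mol.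

Looking at all 134 counted steps of this class, the shifts centre on a median of +0.8 kcal/mol, with eight of ten inside +0.3 kcal/mol to +1.0 kcal/mol; this step is one of the counted; it lies above that span.

Should a further step of the class come up, add 0.8 kcal/mol to its barrier in the gas phase to estimate the one in the conductor-like model of toluene, plus or minus 0.5 kcal/mol (so far does the span reach from its median); the margin takes up the spread of the shift: how near a continuum model comes to a real solvent is another matter; the margin of this class is larger than half of its median shift (0.5 kcal/mol against 0.8 kcal/mol): in eight of ten counted steps the barrier shifts the same way, by +0.3 kcal/mol at one end and +1.0 kcal/mol at the other.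

On the present step 9.9 kcal/mol plus 0.8 kcal/mol comes out at 10.7 kcal/mol; in the conductor-like model of toluene the calculation finds 11.4 kcal/mol, and that leaves 0.7 kcal/mol, outside the margin; the barrier in the gas phase, left as it is, lies 1.5 kcal/mol from the value computed in the conductor-like model of toluene.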